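At the reactant end of the path there are two molecules on the page, a nitrile sulfide and a cyano compound, and the reaction as drawn is `COC(=O)C[C:9]#[N+:7][S-:6].CN(C)C(=O)[C:2]#[N:8]>>COC(=O)C[c:9]1[n:7][s:6][c:2](C(=O)N(C)C)[n:8]1`. The step drawn here, read from left to right, is a 1,3-dipolar cycloaddition of a nitrile sulfide to a cyano group.

Read it as you would read any scheme before planning a step. In the nitrile sulfide, C9 carries a methylene that leads to the methyl ester group. C9 is drawn with a triple bond to N7, and N7 carries S6. The drawing puts a formal plus on N7 and a formal minus on S6. In the cyano compound, C2 is drawn with a triple bond to N8, and C2 carries the dimethylamide group. This partner has no formal charges.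

Now the product side. The drawn product has a five-membered ring with two carbons, two nitrogens and one sulfur. Going round it, the atoms are C9, N7, S6, C2 and N8, and then C9 again. Two bonds form: C9-N8 and S6-C2. N7 stays joined to both C9 and S6. The ester group stays on its methylene, and the dimethylamide group stays on C2. The formal charges of the nitrile sulfide are gone in the product.

Anyone planning this step wants two things from the calculation: the place of the transition state on the path and its height. Here the level is B3LYP-D3(BJ)/def2-SVP in the gas phase, energies are told in electronic energy and a barrier is measured from the complex of the two partners, save where something else is named. Bond orders are Wiberg bond orders in the IAO basis and charges are IAO charges. The path runs in one stage.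

The bonds to watch are C9-N8 and S6-C2. 25% of the way along the stretch of the path in which the bonds change, the electronic energy at B3LYP-D3(BJ)/def2-SVP in the gas phase lies 11.6 kcal/mol above the complex of the two partners; C9-N8 measures 2.13 Å (bond order 0.22), S6-C2 measures 2.70 Å (0.19).

Where on the path does the transition state lie? 31% of the stretch of the path in which the bonds change lies before the transition state.

How high is it? The calculation arrives at a barrier that comes to 12.1 kcal/mol above the complex of the two partners, in electronic energy at B3LYP-D3(BJ)/def2-SVP in the gas phase. Beside it stands a barrier that comes to 13.4 kcal/mol above the complex of the two partners, in electronic energy at ωB97M-V/def2-TZVP//B3LYP-D3(BJ)/def2-SVP in the gas phase.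

How far have the two forming bonds come at that transition state? The two forming bonds have made 23% of their change in bond order at the transition state, on average: by that measure (under 40% early, over 60% late) it is early; where it lies on the way, in per cent of the stretch, is another measure.

Then the eye goes back to C9-N8 and S6-C2, the two links that close the ring. 98% of the way along the stretch of the path in which the bonds change, the electronic energy at B3LYP-D3(BJ)/def2-SVP in the gas phase lies 35.6 kcal/mol below the complex of the two partners; C9-N8 measures 1.39 Å (bond order 1.19), S6-C2 measures 1.85 Å (1.08). From the point at 98% of that stretch the energy has 9.3 kcal/mol yet to fall to the minimum at the product end of the path. The step as a whole comes to a reaction energy of -44.9 kcal/mol between the minima at the two ends of the path, in electronic energy at B3LYP-D3(BJ)/def2-SVP in the gas phase.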